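Take a look at the step with me: `CO[C:5](=[O:1])[N-:8][N+:2]#[C:6]c1ccccn1>>CO[c:5]1[o:1][c:6](-c2ccccn2)[n:2][n:8]1`. What sits on the reacting atoms? C6 carries a pyridine ring, joined through the ring carbon next to the pyridine nitrogen, and C6 is triple-bonded to N2, which bears the formal positive charge. N8, with the formal negative charge, links N2 to C5, and C5 holds the methoxy group and the carbonyl oxygen O1. As drawn, from left to right, this step is a ring closure of an N-acyl nitrile imine to a 1,3,4-oxadiazole. The ring closes through the carbonyl oxygen of the alkoxycarbonyl group on nitrogen, not through that group's alkoxy oxygen. Which bond do you have to draw new? C6-O1 forms, and in the product you can see that this bond closes a ring of five atoms, with O1 between C5 and C6. What becomes of the multiple bonds at the reacting atoms? In the drawn product, C5-O1 drops to a single bond. N8-C5 rises to a double bond. C6-N2 drops to a double bond. And the formal charges on N2 and N8? Both are gone in the product as drawn. Nothing was optimised in a solvent model: the gas-phase geometries are kept, and the energy in such a model is computed on them as they are; each barrier stands above the reactant at its lowest located minimum; the level is B3LYP-D3(BJ)/def2-SVP throughout, and the kind of energy is electronic. From the gas phase to a conductor-like polarizable continuum model of toluene this step's barrier goes from 11.6 kcal/mol to 12.7 kcal/mol: a change of +1.1 kcal/mol. With 134 steps of this class counted, a median shift of +0.8 kcal/mol is found, and a span of +0.3 kcal/mol to +1.0 kcal/mol for eight of ten; this step is one of the counted; it lies above that span. When a further step of the class is taken up, the barrier in the gas phase plus 0.8 kcal/mol serves as the estimate of the one in the conductor-like model of toluene, plus or minus 0.5 kcal/mol, the span's greatest distance from the median; the margin is as wide as the shift scatters in the class and says nothing of a model's accuracy; at 0.5 kcal/mol the margin is over half of the median's 0.8 kcal/mol: the rule says which way the barrier shifts rather than how far. With this step's own numbers the rule reads 11.6 kcal/mol plus 0.8 kcal/mol, or 12.4 kcal/mol, beside 12.7 kcal/mol computed in the conductor-like model of toluene, so that 0.3 kcal/mol lies between the two, inside the margin; with nothing added the gap would be 1.1 kcal/mol; the margin goes by the span's longer side, so a step past the end that lies nearer the median may still be inside it.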